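In `C[C:7](C#N)=[N+:8]=[N-:5].C[C:9](C)=[N:1]C(F)(F)F>>C[C@@:7]1(C#N)[N:8]=[N:5][N:1](C(F)(F)F)[C:9]1(C)C` the new bonds to make are C7-C9 and N5-N1; C7-N8 drops to a single bond and C9-N1 drops to a single bond. As drawn, from left to right, this step is a 1,3-dipolar cycloaddition of a diazo compound to an imine. Left partner, the diazo compound: C7 is the reacting carbon and carries a methyl group and a cyano group beside its double bond to N8. N8 holds the formal plus charge, and N5, the terminal nitrogen, holds the formal minus charge. N8 and N5 are joined by a double bond as drawn, on the left of the arrow and in the product alike, and the drawing gives that link no change of its own. Right partner, the imine: C9 carries two methyl groups beside its double bond to N1, and N1 carries a trifluoromethyl group. None of the five reacting atoms has a hydrogen on it. Nothing is cut outright in this step, and no atom leaves: all the atoms of the two molecules end up in the one product. What is new there is a five-membered ring of two carbons and three nitrogens, with N8, N5 and N1 in a row and the formal charges gone. C7 now bears its methyl and cyano groups plus N8 and C9, four different groups, and it is drawn as a stereocentre. C9 now bears its two methyl groups plus N1 and C7, and N1 bears the trifluoromethyl group plus N5 and C9. The geometries come from B3LYP-D3(BJ)/def2-SVP; the barriers, electronic energies in the gas phase, count from the separated molecules. This step's barrier is 18.5 kcal/mol at B3LYP-D3(BJ)/def2-SVP and 22.5 kcal/mol at B3LYP-D3(BJ)/def2-TZVP: it moves by +4.0 kcal/mol. Among the 61 steps of its class computed alike the median move is +3.3 kcal/mol; between +2.3 kcal/mol and +4.9 kcal/mol lie eight of ten: this step lies inside that span. Add the class's median to a barrier at B3LYP-D3(BJ)/def2-SVP: in eight of ten or more of these steps the sum lay within 1.6 kcal/mol of the barrier at B3LYP-D3(BJ)/def2-TZVP; on a next step of the class allow for as much. For this step the sum is 21.8 kcal/mol and the barrier at B3LYP-D3(BJ)/def2-TZVP 22.5 kcal/mol: 0.7 kcal/mol apart, within the allowance; taken as it is, the barrier at B3LYP-D3(BJ)/def2-SVP misses that at B3LYP-D3(BJ)/def2-TZVP by 4.0 kcal/mol; this step is itself among the 61 steps counted.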